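The forecaster could see the drawn structures, the list of bonds that change, and the level and medium of the calculation; it could see no length, no bond order and no energy. The reactant is `C[C:3](=O)[NH:5][C:8](C)(N)[CH:7](C)C`. In it the amide nitrogen N5 is bonded both to the acyl carbon C3 and to C8, and C8 carries a methyl group, an amino group and the isopropyl carbon C7. The products are `[H]/[N:5]=[C:8](\C)N` and `C[C:3](=O)[CH:7](C)C`. Between these drawings C7-C3 forms, C8-C7 breaks, N5-C3 breaks, and C8-N5 rises to a double bond. The reacting atoms C3, N5, C8 and C7 make up a ring of four atoms at the transition state.

The forecaster reasoned that a four-centre exchange of sigma bonds with no hydrogen transfer to ease it should be electronically unfavourable. It reasoned that two strong bonds must break, so the barrier should be very high. The forecaster thought that the amino group on C8 could support the developing amidinium character and that C3 could accept the migrating carbon, which should bring the barrier down somewhat. The forecaster expected the reaction energy to be nearly balanced, and it inferred that the transition state should be central. It pictured an acylium-like carbon that would detach from N5 before capture by C7, so N5-C3 should be strongly stretched and C7-C3 should still be long.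

The RGD1 data set reports no path followed from this saddle point at a DFT level; it assigned the saddle point to this reaction with a trained classifier. The saddle point and the energies are the set's: electronic energies at B3LYP-D3/TZVP in the gas phase, each side as the set optimised it, each molecule on its own. Ours, at B3LYP-D3(BJ)/def2-SVP on the set's geometries, are the bond orders (Wiberg, IAO basis) and the IAO charges.

The geometry of the saddle point comes before its energy. For the forming bond the optimised structure has a C7-C3 distance of 2.25 Å at the transition state, and the forecast of 2.20 Å for C7-C3 was 0.05 Å too short, which counts as a hit. The amide bond appears with an N5-C3 distance of 1.54 Å; here the forecast of 2.10 Å for N5-C3 was 0.56 Å too long. The third bond of the exchange shows a C8-C7 distance of 2.63 Å, with a bond order of 0.19 for C8-C7. Between the two breaking bonds, the bond order of N5-C3 at the transition state, 0.80, is larger than that of C8-C7, 0.19. The bond between C8 and N5 carries a bond order of 1.21 for C8-N5 at the transition state.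

How far has each bond come in bond order? C8-C7 stands at 80% of its change in bond order, whereas C7-C3 stands at 37% of its change in bond order and N5-C3 stands at 34% of its change in bond order. Averaged, the three forming and breaking bonds have made 50% of their change in bond order on average, and the spread among them is expressed by a synchronicity of 0.70 at the transition state. On the position of the saddle point, the blind forecast that the transition state would be central holds: the saddle point is central.

The energies remain. The two products lie at a reaction energy of 18.6 kcal/mol. At this level, with the products taken separately, that is further uphill than the near balance that the forecaster expected. The back reaction faces a 65.2 kcal/mol reverse barrier above the separate products. In the forward direction the data set has a barrier of 83.7 kcal/mol above the reactant, and the blind forecast of 85.0 kcal/mol for the barrier was 1.3 kcal/mol too high, which counts as a hit.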